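The first thought on seeing `C[C:2]1=[C:8](C)[C@H:5](c2ccco2)[C:9]1=O>>C[C:2](/[C:8](C)=[CH:5]/c1ccco1)=[C:9]=O` goes to the four-membered ring, made up of C2, C8, C5 and C9. C2 and C8 share the ring double bond and each carries a methyl group, C5 carries a hydrogen and the furyl group, and C9 is the carbonyl carbon. On the right of the arrow the ring is gone. C9-C5 breaks, C8-C5 rises to a double bond, C9-C2 rises to a double bond, and C2-C8 drops to a single bond. C9 now stands between C2 and the oxygen.

The step drawn here, read from left to right, is an electrocyclic ring opening of a cyclobutenone to a vinylketene.

The forecaster reasoned that the furyl group on C5 would turn outward as the ring opened. It pictured that group beginning to overlap with the developing allylic system across C5, C8 and C2. The forecaster argued that a donating group in this position should bring the barrier below that of the bare ring, on the mistaken ground that the density of the breaking bond would spread into the group; a donor in fact helps by giving density to that bond's antibonding orbital. The forecaster assumed that C9-C5 would be stretched at the transition state to the length common to openings of this kind. It reasoned that the gain from leaving the ring would be roughly offset by the lost conjugation of the enone. The forecaster expected a step close to thermoneutral. It concluded that the transition state should sit near the middle of the path.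

How many stages does the path have? The path has a single stage.

Then comes the question of height. Barriers are counted from the minimum at the reactant end of the path; unless something else is named they are given in electronic energy, in the gas phase, at ωB97M-V/def2-TZVP//B3LYP-D3(BJ)/def2-SVP. The calculation arrives at a barrier in electronic energy above the minimum at the reactant end of the path at ωB97M-V/def2-TZVP//B3LYP-D3(BJ)/def2-SVP in the gas phase that comes to 26.6 kcal/mol. The blind forecast of 27.0 kcal/mol for the barrier in electronic energy above the minimum at the reactant end of the path at ωB97M-V/def2-TZVP//B3LYP-D3(BJ)/def2-SVP in the gas phase came out 0.4 kcal/mol too high, which counts as a hit. For the step as a whole, the computed profile has a reaction energy in electronic energy between the minima at the two ends of the path at ωB97M-V/def2-TZVP//B3LYP-D3(BJ)/def2-SVP in the gas phase that comes to 6.0 kcal/mol. At this level and between these minima, the step is more uphill than the nearly thermoneutral one the forecaster expected.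

The distance across the breaking bond is the next question. In the optimised structures, the path opens with a C9-C5 distance of 1.59 Å at the reactant end of the path and reaches a C9-C5 distance of 2.15 Å at the transition state. The forecast of 2.12 Å for C9-C5 came out 0.03 Å too short, which counts as a hit.

What remains is the electronic description of the opening. The charges are IAO charges and the bond orders are of Wiberg's kind, in the IAO basis, at B3LYP-D3(BJ)/def2-SVP. The two carbons of the breaking bond come first. The reactant side of the comparison has C9 with a charge of 0.37 e at the reactant end of the path and C5 with a charge of -0.18 e. Set beside these are C9 with a charge of 0.38 e at the transition state and C5 with a charge of -0.25 e.

The bonds of the carbon framework can then be read one by one. The saddle point has a bond order of 0.37 for C9-C5, a bond order of 1.31 for C9-C2 and a bond order of 1.25 for C8-C5. Beside them stands a bond order of 1.39 for C2-C8. C9-C5 has covered 61% of the way to its product bond order.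

Now the position of the saddle point along the path. The blind forecast that the transition state would be central does not hold: the saddle point is late.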